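At the reactant end of the path stands `CC1=C([N-][N+]#Cc2ccco2)CCC1`, a single molecule with no partner, and the step under discussion is drawn as `c1coc([C:9]#[N+:4][N-:6][C:5]2=[C:3]([CH3:7])CCC2)c1>>c1coc(/[CH:9]=[N:4]/[N:6]=[C:5]2/CCC[C:3]2=[CH2:7])c1`. As drawn, from left to right, this step is a [1,6] shift of hydrogen from a methyl group, cis to the dipole on the far carbon of the vinyl group, to the nitrile carbon of an N-vinyl nitrile imine, giving an azine. This shift is one of two rival steps of this nitrile imine, and this calculation does not show it to beat the other, ring closure to a 4H-pyrazole.

The labelled structures repay a careful reading. In the reactant C9 carries the furan ring and is joined to N4 by a triple bond. N4 bears the formal positive charge and N6 the formal negative charge. N6 is bonded to C5, a member of a five-membered carbocycle, and C5 is joined by a double bond to its ring neighbour C3. C3 carries the methyl group C7, and H7 is one of the three hydrogens on that carbon. Counting from C7 along C3, C5, N6 and N4, C9 is the sixth atom of the chain. In the product the former H7 stands on C9, and the formal charges are gone from the drawing. One bond breaks and one forms: H7-C7 breaks and H7-C9 forms. The chain between them is redrawn in the same step: C7-C3 rises to a double bond, C5-N6 rises to a double bond, and C3-C5 drops to a single bond. N4-C9 is drawn triple in the reactant and double in the product.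

In what follows, the level is B3LYP-D3(BJ)/def2-SVP in the gas phase, the energies are given in electronic energy and a barrier is counted from the minimum at the reactant end of the path, unless something else is named, and by bond order is meant the Wiberg bond order in the IAO basis, by charge the IAO charge. The atom to follow along the path is H7, and the two carbons to measure it against are C7 and C9. The point at 22% of the stretch of the path in which the bonds change has an electronic energy at B3LYP-D3(BJ)/def2-SVP in the gas phase of 14.5 kcal/mol above the minimum at the reactant end of the path, with 1.80 Å for H7-C9 (bond order 0.09), 1.12 Å for H7-C7 (0.85).

Where does the transition state lie? The transition state lies at 51% of the stretch of the path in which the bonds change. How high does it stand? The calculation gives a 22.9 kcal/mol barrier at B3LYP-D3(BJ)/def2-SVP in the gas phase, in electronic energy, above the minimum at the reactant end of the path. Beside it stands a 25.1 kcal/mol barrier at ωB97M-V/def2-TZVP//B3LYP-D3(BJ)/def2-SVP in the gas phase, in electronic energy, above the minimum at the reactant end of the path. How far have the bond changes come at that saddle point? Judged by how far the bond changes have come at the transition state, 49% on average (under 40% early, over 60% late), the transition state is central; the per cent of the stretch says where it lies on the way, which is another measure. Along the path the bonds change in one stage.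

On the product side of the saddle point, H7 is again the atom to read, now against C9 and C7. The point at 99% of the stretch of the path in which the bonds change has an electronic energy at B3LYP-D3(BJ)/def2-SVP in the gas phase of 8.8 kcal/mol above the minimum at the reactant end of the path, with 1.10 Å for H7-C9 (bond order 0.86), 2.03 Å for H7-C7 (0.04). The point at 99% of that stretch is not the path's end: its energy stands 32.0 kcal/mol above the minimum at the product end of the path. The step comes out with a reaction energy of -23.2 kcal/mol at B3LYP-D3(BJ)/def2-SVP in the gas phase, in electronic energy, between the minima at the two ends of the path.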